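`CC(C)[C:1](=[O:5])[C@@:6]([O-:8])([OH:9])[CH:4]1CCCC1`

C4-C1 has to be made and C6-C4 has to be broken in this step: `CC(C)[C:1](=[O:5])[C@@:6]([O-:8])([OH:9])[CH:4]1CCCC1>>CC(C)[C@@:1]([O-:5])([C:6](=[O:8])[OH:9])[CH:4]1CCCC1`. As drawn, from left to right, this step is a 1,2-shift of a carbon group in the hydroxide adduct of an aliphatic 1,2-diketone, the migration step of the benzilic acid rearrangement.

On the left, C6 bears four groups: O8 with the formal negative charge, the hydroxyl oxygen O9, the cyclopentyl ring through C4, and C1. C1 is a ketone carbon, doubly bonded to O5, and it also holds an isopropyl group. On the right, the cyclopentyl ring hangs on C1 through C4, next to the isopropyl group. The formal negative charge now stands on O5, and C6 has become the carbon of a carboxylic acid, with O9 still on it. So C1-O5 drops to a single bond, and O8-C6 rises to a double bond. C1 and C6 stay joined on both sides, and O5 and O8 stay on their carbons. C4 is the carbon that moves, from C6 to C1, and it takes the cyclopentyl ring with it; the isopropyl group stays on C1 and the hydroxyl group stays on C6.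

Now to the path that the calculation traces between these two ends. Unless something else is named, an energy here is an electronic energy at B3LYP-D3(BJ)/ma-def2-SVP (with p functions on hydrogen) in a conductor-like polarizable continuum model of water and a barrier is counted from the minimum at the reactant end of the path; the geometries were optimised in that medium too. By bond order is meant the Wiberg bond order in the IAO basis. The atom to watch is C4, between C6 and C1. 2% into the stretch of the path in which the bonds change, the electronic energy at B3LYP-D3(BJ)/ma-def2-SVP (with p functions on hydrogen) in a conductor-like polarizable continuum model of water stands at 6.3 kcal/mol above the minimum at the reactant end of the path; C4-C1 is 2.37 Å long (bond order 0.04), C6-C4 is 1.64 Å long (0.85).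

Where on this path does the transition state lie? The transition state is reached at 41% of the stretch of the path in which the bonds change. What do C4-C1 and C6-C4 look like at that point? 41% into the stretch of the path in which the bonds change, the electronic energy at B3LYP-D3(BJ)/ma-def2-SVP (with p functions on hydrogen) in a conductor-like polarizable continuum model of water stands at 18.3 kcal/mol above the minimum at the reactant end of the path; C4-C1 is 2.30 Å long (bond order 0.28), C6-C4 is 2.21 Å long (0.33). How far have the bond changes come there? Judged by how far the bond changes have come at the transition state, 48% on average (under 40% early, over 60% late), the transition state is central; the per cent of the stretch says where it lies on the way, which is another measure.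

How high does the transition state stand? The calculation arrives at a barrier that comes to 18.3 kcal/mol in electronic energy above the minimum at the reactant end of the path at B3LYP-D3(BJ)/ma-def2-SVP (with p functions on hydrogen) in a conductor-like polarizable continuum model of water. Beside it stands a barrier that comes to 22.4 kcal/mol in electronic energy above the minimum at the reactant end of the path at ωB97M-V/def2-TZVP//B3LYP-D3(BJ)/ma-def2-SVP (with p functions on hydrogen) in a conductor-like polarizable continuum model of water.

Do C4-C1 and C6-C4 change together, or one after the other? Along the path C6-C4 changes before C4-C1. Taken bond by bond, C6-C4 reaches half of its change at 30% of the stretch of the path in which the bonds change, while C4-C1 reaches half of its change at 60% of that stretch. At the transition state, C6-C4 is further along than C4-C1. Along the path the bonds change in one stage.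

The same atom, C4, comes back at the close of the stretch, with C1 as its new neighbour and C6 as its old one. 97% into the stretch of the path in which the bonds change, the electronic energy at B3LYP-D3(BJ)/ma-def2-SVP (with p functions on hydrogen) in a conductor-like polarizable continuum model of water stands at 5.6 kcal/mol above the minimum at the reactant end of the path; C4-C1 is 1.70 Å long (bond order 0.82), C6-C4 is 2.43 Å long (0.04).

From the point at 97% of that stretch the energy has 8.7 kcal/mol yet to fall to the minimum at the product end of the path. The step as a whole has a -3.1 kcal/mol reaction energy in electronic energy between the minima at the two ends of the path at B3LYP-D3(BJ)/ma-def2-SVP (with p functions on hydrogen) in a conductor-like polarizable continuum model of water.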